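`Clc1ccc([Se@@:1]([CH2:9][CH3:5])=[O:2])cc1>>[CH2:5]=[CH2:9].Clc1ccc([Se:1][OH:2])cc1`

`CC(=O)c1ccc([Se@:1]([CH2:9][CH3:5])=[O:2])cc1>>[CH2:5]=[CH2:9].CC(=O)c1ccc([Se:1][OH:2])cc1`

Taken from left to right as drawn, each of the two reactions is a selenoxide syn elimination.

The change from one structure to the other is the group on the benzene ring para to Se1: a chlorine atom in the chloro member, an acetyl group in the acetyl member. On the left-hand side of each reaction stands one molecule, an aryl ethyl selenoxide: Se1 carries the ring, the oxygen O2 and an ethyl group attached through its methylene carbon C9, and the methyl carbon C5 bears H5. On the right-hand side stand two molecules: ethene, made up of C5 and C9, and an arylselenium hydroxide, in which O2 remains on Se1. The bond changes are the same in both members. The bond H5-O2 forms, while H5-C5 and C9-Se1 break. The bond C5-C9 rises to a double bond. The selenium-oxygen bond is drawn double on the left-hand side and single on the right-hand side. On each side, the changed group sits further off: it stands on the ring carbon para to the carbon bonded to Se1, and so it is neither on an atom whose bonds change nor next to one.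

The four reaction energies are electronic energies, computed at B3LYP-D3(BJ)/def2-SVP; both reaction energies are defined alike: the difference between the separate, relaxed molecules of the two sides, with the left-hand side subtracted; the four numbers rest on the structures optimised in the gas phase; lower means further towards the negative; at 1.0 kcal/mol or less apart, two reaction energies are too close to call. The reaction energies in the gas phase are 5.9 kcal/mol (the chloro member) and 5.0 kcal/mol (the acetyl member): a difference of 0.9 kcal/mol, too close to call. In a conductor-like polarizable continuum model of acetonitrile the reaction energy of the chloro member is 7.2 kcal/mol and that of the acetyl member 6.1 kcal/mol; the acetyl member's reaction energy is the lower of the two, by 1.1 kcal/mol. The difference, the acetyl member's reaction energy less the chloro member's, is what a formal exchange would cost or give: the acetyl member's reaction forwards together with the chloro member's backwards. The step from the gas phase to the conductor-like model of acetonitrile changes the reaction energy of the chloro member by +1.3 kcal/mol and that of the acetyl member by +1.1 kcal/mol; that takes the difference from -0.9 kcal/mol to -1.1 kcal/mol: a change of 0.2 kcal/mol. For 67 counted pairs from 71 reactions of the class, the median sizes are 1.1 kcal/mol for the shift of a reaction energy and 1.1 kcal/mol for the change of a difference; in eight pairs out of ten the change stays at 1.7 kcal/mol or less; for the 49 pairs that can be ranked in the gas phase, the ranking in the conductor-like model of acetonitrile is the same in 40, reversed in none and too close to call in 9; this pair is one of the pairs counted for the class. For one more pair from the class, the difference in the gas phase is kept as the estimate in the conductor-like model of acetonitrile, with 1.7 kcal/mol either way covering eight cases out of ten; of the 49 ranked pairs the ranking survives in 40; single reaction energies are shifted no more than differences in this class: 1.1 kcal/mol against 1.1 kcal/mol in the median; whether the continuum model is right in itself, these counts do not say. This pair's own difference changes by 0.2 kcal/mol between the two settings, within the rule's 1.7 kcal/mol; the call is too close in the gas phase; in the conductor-like model of acetonitrile the lower reaction energy belongs to the acetyl member.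

How often such an estimate holds was counted on some computed cases of the class; for further cases it may hold less often.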